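The bonds to make in `[N-:9]=[N+:6]=[O:1].COB(OC)[C:8]#[CH:2]>>COB(OC)[c:8]1[o:1][n:6][n:9][cH:2]1` are O1-C8 and N9-C2. The step drawn here, read from left to right, is a 1,3-dipolar cycloaddition of nitrous oxide to an alkyne. Nitrous oxide, `[N-:9]=[N+:6]=[O:1]`, is a chain of three atoms: N9 at one end with a formal negative charge, N6 in the middle with a formal positive charge, and O1 at the other end. Both links of that chain, N6-N9 and O1-N6, are drawn as double bonds. The alkyne, `COB(OC)[C:8]#[CH:2]`, has a triple bond between C8 and C2. C2 carries one hydrogen. C8 carries a boron atom, and that boron holds two methoxy groups. O1 bonds to the carbon with the boron on it, and N9 bonds to the carbon with the hydrogen on it. No bond has to break outright. The product, `COB(OC)[c:8]1[o:1][n:6][n:9][cH:2]1`, is a five-membered ring that runs O1, N6, N9, C2, C8 and back to O1, and the formal charges on N6 and N9 are gone. The drawing gives the old multiple bonds O1-N6, N6-N9 and C8-C2 as ring bonds there. Every barrier is taken from the separated molecules; a solvent model enters by single points alone, on the geometries optimised in the gas phase; every barrier here is an electronic energy at B3LYP-D3(BJ)/def2-SVP. In the gas phase this step's barrier is 21.0 kcal/mol; in a conductor-like polarizable continuum model of toluene it is 22.2 kcal/mol: the change of medium shifts the barrier by +1.2 kcal/mol. Looking at all 119 counted steps of this class, the shift of the barrier has +1.0 kcal/mol as its median and +0.8 kcal/mol to +1.3 kcal/mol as the span of eight in ten; this step belongs to those counted and lies within that span. With a further step of the class in view, the barrier in the conductor-like model of toluene is estimated as the one in the gas phase plus 1.0 kcal/mol, plus or minus 0.3 kcal/mol, the farthest that the span runs from its median; the margin speaks of the shift alone and leaves open whether the continuum model is right. For the step at hand, 21.0 kcal/mol plus 1.0 kcal/mol gives 22.0 kcal/mol; the calculation in the conductor-like model of toluene gives 22.2 kcal/mol; the gap, 0.2 kcal/mol, lies inside the margin; without the 1.0 kcal/mol of the rule the gap is 1.2 kcal/mol.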